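`C[Se@@:1](=[O:8])[C@:2]1(c2ccccc2)CCC[CH2:3]1`

Let us start with the bonds to be made and broken, H3-O8, H3-C3 and C2-Se1, in the step as drawn: `C[Se@@:1](=[O:8])[C@:2]1(c2ccccc2)CCC[CH2:3]1>>C[Se:1][OH:8].c1ccc([C:2]2=[CH:3]CCC2)cc1`. H3-O8 forms, while H3-C3 and C2-Se1 break. As drawn, from left to right, this step is a selenoxide syn elimination.

Now the atoms around those bonds. C2 belongs to a five-membered carbon ring, and it carries the phenyl ring and the selenium. C3 is its neighbour in the ring, a methylene carbon that holds H3. Se1 carries a methyl group and O8, which is drawn double to selenium. On the product side, C3-C2 rises to a double bond, Se1-O8 drops to a single bond, the phenyl ring stays on C2, and Se1 keeps its methyl group and O8, which now holds the former H3.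

That leaves us with some open questions. Does the path run straight through, or does it stop at an intermediate? How far has each bond come at the transition state? Where does the charge go? How high is the climb?

We can take the shape of the path straight away: the path runs in one stage. As for the hydrogen, along the path H3-C3 and H3-O8 change together. Now the distances. We start from H3-C3 measuring 1.10 Å at the reactant end of the path and C2-Se1 measuring 2.09 Å. The saddle point has 1.39 Å for H3-O8 and 1.25 Å for H3-C3 and 2.67 Å for C2-Se1 at the transition state. The product end has H3-O8 measuring 0.98 Å at the product end of the path.

Distances alone leave us short of a common measure of progress, and for that we turn to the electrons: the charges are IAO charges and the bond orders are of Wiberg's kind, in the IAO basis, at B3LYP-D3(BJ)/def2-SVP. The saddle point carries H3-O8 with a bond order of 0.32 at the transition state and H3-C3 with a bond order of 0.58. H3-O8 has covered 37% of the way to its product bond order, and H3-C3 has covered 39% of the way to its product bond order. H3-C3 and H3-O8 are about equally far along at the transition state. That leaves C2-Se1 with a bond order of 0.34 at the transition state, and C2-Se1 has covered 56% of the way to its product bond order. On average the three forming and breaking bonds stand at 44% of their change in bond order. Where does that place the saddle point between reactant and product? This is a central transition state.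

What about the charge on the two atoms joined in the drawn double bond? For selenium we compare 1.05 e on Se1 at the reactant end of the path with 0.66 e on Se1 at the transition state. For oxygen we compare -0.87 e on O8 at the reactant end of the path with -0.72 e on O8 at the transition state.

Now the height of the climb. What follows is electronic energy at B3LYP-D3(BJ)/def2-TZVP on geometries from B3LYP-D3(BJ)/def2-SVP in the gas phase wherever nothing else is named, with each barrier counted from the minimum at the reactant end of the path. The calculation gives a 13.3 kcal/mol barrier above the minimum at the reactant end of the path, in electronic energy at B3LYP-D3(BJ)/def2-TZVP//B3LYP-D3(BJ)/def2-SVP in the gas phase. And where does the step end? It closes with a -11.2 kcal/mol reaction energy between the minima at the two ends of the path, in electronic energy at B3LYP-D3(BJ)/def2-TZVP//B3LYP-D3(BJ)/def2-SVP in the gas phase. With the geometries unchanged, a better level, ωB97M-V/def2-TZVP, gives this step a barrier of 20.8 kcal/mol.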